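`[H]/N=[CH:5]\[NH:4][C:3](C)=[C:9]=O`

Which of the bonds C3-C5, N4-C9 and N4-C5 have to be made, and which broken, in `[H]/N=[CH:5]\[NH:4][C:3](C)=[C:9]=O>>[H]/N=[CH:5]\[C@:3]1(C)[C:9](=O)[NH:4]1`? A carbon-carbon bond forms, a carbon-nitrogen bond forms, a carbon-nitrogen bond breaks and a carbon-carbon double bond becomes a single bond: this pattern the step shares with the other members of its class, steps that start from one molecule, all from two public data sets, all recomputed alike. The sorting looks at the changing bonds and at which of them share an atom, at nothing beyond in the molecule; the members hold up to 10 non-hydrogen atoms.

Look at the reactant: it is an open chain. C3 carries a methyl group and N4, and a double bond joins it to C9, which holds a double bond to oxygen, so that end of the chain is a ketene. Neither C3 nor C9 carries a hydrogen. N4 carries one hydrogen and links C3 to C5. C5 carries one hydrogen and a double bond to an imine nitrogen with a hydrogen of its own.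

What has to change? N4-C5 breaks, and C3-C5 forms, so C5 and its imine nitrogen end up on C3. N4-C9 forms as well, and C3-C9 drops to a single bond. Where do you find these atoms at the saddle point? There C3, N4, C5 and C9 form a ring of four atoms.

And what is new in the product? You now have a three-membered lactam ring. C9 is its carbonyl carbon, N4 is its ring nitrogen with one hydrogen, and C3 is a stereocentre bearing the methyl group and C5.

Geometries from B3LYP-D3(BJ)/def2-SVP; on them electronic energies in the gas phase, barriers from the minimum at the reactant end of the path. 78.7 kcal/mol at B3LYP/def2-SVP, 79.1 kcal/mol at B3LYP-D3(BJ)/def2-SVP: this step's barrier moves by +0.4 kcal/mol between the two. Among the 182 steps of its class computed alike the median move is -0.7 kcal/mol; between -1.8 kcal/mol and +0.2 kcal/mol lie eight of ten: this step lies over the upper end of that span. A median move of -0.7 kcal/mol is less than the scatter around it: the allowance counts for more than the median; for a next step computed alike expect the barrier at B3LYP-D3(BJ)/def2-SVP within 1.1 kcal/mol of its barrier at B3LYP/def2-SVP plus the class's median: in the class itself that held for eight of ten or more of the steps. Left as it stands, this step's 78.7 kcal/mol at B3LYP/def2-SVP lies 0.4 kcal/mol from its barrier at B3LYP-D3(BJ)/def2-SVP; once the median is added the distance is 1.1 kcal/mol (the sum: 78.0 kcal/mol): within the allowance; for this one step adding the median widens the miss; the allowance is the greater distance from the median to an end of the span, so a step past the end nearer the median may still lie within it. This step is itself among the 182 steps counted.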